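How high is the barrier of the step `N[CH:3](O)[NH:6][CH:1](O)O>>N/[C:3](O)=[NH+:6]/[C-:1](O)O.[H][H]`, which turns one molecule into two? As drawn, C1 bears two hydroxyl groups and the hydrogen H1, C3 bears an amino group, a hydroxyl group and the hydrogen H3, and the nitrogen N6, with one hydrogen of its own, joins the two carbons. The steps classed with this one are steps that start from one molecule, taken from two public data sets and computed anew; they share one pattern of bonds with it: a hydrogen-hydrogen bond forms, two carbon-hydrogen bonds break and a carbon-nitrogen single bond becomes a double bond. For the class it counts which bonds change and which of them share an atom, nothing else in the molecule; no member has more than 7 non-hydrogen atoms.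

The reactant `N[CH:3](O)[NH:6][CH:1](O)O` is an open chain of seven non-hydrogen atoms, and C1 and C3 are its only carbons. H1 and H3 stand four bonds apart along the path through C1, N6 and C3. Each of the two carbons gives up one hydrogen: C1-H1 breaks and C3-H3 breaks. The new bond H1-H3 forms between these two hydrogens and makes the second product, the hydrogen molecule `[H][H]`. Between C3 and N6, the single bond rises to a double bond. In the other product, `N/[C:3](O)=[NH+:6]/[C-:1](O)O`, C3 now bears no hydrogen and carries its amino group, its hydroxyl group and the double bond to N6; N6 bears a formal positive charge; and C1, also with no hydrogen, bears a formal negative charge beside its two hydroxyl groups.

In this class one molecule passes through the saddle point; level, geometries and harmonic frequencies: B3LYP-D3(BJ)/def2-SVP, gas phase; both barriers count from the minimum at the reactant end of the path. To the electronic barrier is added the change in zero-point energy, the energy that a molecule's vibrations keep even at absolute zero. This step's barrier goes from 70.5 kcal/mol in electronic energy to 63.9 kcal/mol with zero-point energy: by -6.6 kcal/mol. In the 40 steps counted for this class the median correction is -6.0 kcal/mol, four in five from -6.4 kcal/mol to -5.3 kcal/mol; this step's correction lies under that range. On a further step of the class take 6.0 kcal/mol off the electronic barrier and keep a margin of 0.7 kcal/mol: that held in at least four of five counted steps. For this step the median correction gives 64.5 kcal/mol, the computed barrier 63.9 kcal/mol: a gap of 0.6 kcal/mol, inside the margin; the margin is the longer of that range's two sides from the median, so a step beyond the end nearer the median can still lie inside it. This step's electronic barrier is better taken from ωB97M-V/def2-TZVP, which on the same geometries gives 80.7 kcal/mol.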